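`CN(C)C(=O)[C@@H:6]1[CH:1]=[CH:9][CH2:7][CH:11]=[CH:10]1`

Take H6-C6, C7-H7 and H6-H7, the three bonds at stake in `CN(C)C(=O)[C@@H:6]1[CH:1]=[CH:9][CH2:7][CH:11]=[CH:10]1>>CN(C)C(=O)[c:6]1[cH:1][cH:9][cH:7][cH:11][cH:10]1.[H][H]`. The step drawn here, read from left to right, is a loss of dihydrogen from a cyclohexa-1,4-diene to an arene. What is the reactant? It is a six-membered carbon ring with two double bonds, C1-C9 and C11-C10. What sits at C6? This ring carbon carries H6 and the dimethylamide group, attached through its carbonyl carbon, and its ring neighbours are C1 and C10. And at C7, opposite C6 in the ring? You find a methylene carbon that bears H7 and a second hydrogen, with C9 and C11 as its ring neighbours. Which bonds go? H6-C6 breaks at one of these two ring carbons and C7-H7 breaks at the other. Where do the two hydrogens end up? H6 and H7 leave as one separate molecule, joined by the new bond H6-H7. What is new in the organic product? The six-membered ring is now a benzene ring, in which C6-C1, C6-C10, C9-C7 and C7-C11 gain double-bond character. C6 now bears the dimethylamide group as its one substituent, and C7 bears a single hydrogen. Counted from the reactant at its lowest located minimum: electronic energies, gas phase, geometries from B3LYP-D3(BJ)/def2-SVP throughout. At B3LYP-D3(BJ)/def2-SVP this step's barrier is 46.5 kcal/mol, at B3LYP-D3(BJ)/def2-TZVP 46.8 kcal/mol: a move by +0.3 kcal/mol. Its class, 100 steps computed alike, has a median of +0.4 kcal/mol for that change, with eight of ten from +0.2 kcal/mol to +0.6 kcal/mol: this step lies inside that span. The barrier at B3LYP-D3(BJ)/def2-TZVP of a next step computed alike is estimated by its barrier at B3LYP-D3(BJ)/def2-SVP with the class's median added, give or take 0.2 kcal/mol: it held in eight of ten or more of these steps. This step's own barriers, 46.5 kcal/mol at B3LYP-D3(BJ)/def2-SVP and 46.8 kcal/mol at B3LYP-D3(BJ)/def2-TZVP, differ by 0.3 kcal/mol; once the median is added the distance is 0.1 kcal/mol (the sum: 46.9 kcal/mol): within the allowance. This step is one of the 100 steps counted.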